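`[BH3-:1][NH3+:3].Fc1cccc(C[CH:7]=[O:6])c1`

The bonds to make are H3-O6 and H1-C7, and the bonds to break are H3-N3 and B1-H1, in the reaction drawn as `[BH3-:1][NH3+:3].Fc1cccc(C[CH:7]=[O:6])c1>>[BH2:1][NH2:3].Fc1cccc(C[CH2:7][OH:6])c1`. The step drawn here, read from left to right, is a transfer of two hydrogens from an amine borane to a carbonyl group.

Start with what each molecule brings to the job. In `[BH3-:1][NH3+:3]` boron and nitrogen are joined by a single bond, and each carries three hydrogens; the drawing puts a formal negative charge on boron and a formal positive charge on nitrogen. H1 is one of the three hydrogens on B1, and H3 is one of the three on N3. The other partner, `[O:6]=[CH:7]Cc1cccc(F)c1`, is an aldehyde. Its carbon C7 has a double bond to O6 and a single bond to a methylene group, and that methylene group links it to a benzene ring. The ring also carries a fluorine, with one ring carbon between the two substituted positions.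

Now the right-hand side. H1 has gone to C7, H3 has gone to O6, and C7-O6 drops to a single bond. That leaves the alcohol `OCCc1cccc(F)c1`, with the ring, the fluorine and the methylene group unchanged. Beside it stands `BN`, where boron and nitrogen keep two hydrogens each and neither carries a formal charge as drawn. So both hydrogens leave one bonded pair of atoms, boron and nitrogen, and both arrive on another, carbon and oxygen.

Anyone planning to use this step wants a few plain answers. How high is the climb from the complex of the two partners? Where on the path does the transition state lie? H3 belongs to two of the changing bonds, so do H3-N3 and H3-O6 change together or one after the other? And where does the energy stand at the product end?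

For the numbers, unless something else is named, an energy here is an electronic energy at B3LYP-D3(BJ)/def2-SVP in the gas phase, and a barrier is counted from the complex of the two partners. By bond order is meant the Wiberg bond order in the IAO basis, by charge the IAO charge.

Now walk the path from the reactant end, keeping an eye on the four bonds that carry H1 and H3. 3% into the stretch of the path in which the bonds change, the electronic energy at B3LYP-D3(BJ)/def2-SVP in the gas phase stands at 3.0 kcal/mol above the complex of the two partners; H3-O6 is 1.75 Å long (bond order 0.08), H1-C7 is 2.01 Å long (0.07), H3-N3 is 1.04 Å long (0.82), B1-H1 is 1.23 Å long (0.89).

The next place to look is the top of the climb. The transition state comes at 45% of the stretch of the path in which the bonds change, and judged by how far the bond changes have come, the transition state is early. The calculation gives that saddle point a barrier of 9.2 kcal/mol in electronic energy above the complex of the two partners at B3LYP-D3(BJ)/def2-SVP in the gas phase. Beside it stands a barrier of 13.4 kcal/mol in electronic energy above the complex of the two partners at ωB97M-V/def2-TZVP//B3LYP-D3(BJ)/def2-SVP in the gas phase.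

As for the two bonds that share H3, along the path H3-O6 and H3-N3 change together. The path has a single stage.

Then go on past the saddle point and look at the same four bonds again. 96% into the stretch of the path in which the bonds change, the electronic energy at B3LYP-D3(BJ)/def2-SVP in the gas phase stands at 12.0 kcal/mol below the complex of the two partners; H3-O6 is 0.97 Å long (bond order 0.79), H1-C7 is 1.11 Å long (0.88), H3-N3 is 1.84 Å long (0.08), B1-H1 is 1.93 Å long (0.06). The point at 96% of that stretch is not the path's end: its energy stands 6.5 kcal/mol above the minimum at the product end of the path. The calculation gives a reaction energy in electronic energy between the minima at the two ends of the path at B3LYP-D3(BJ)/def2-SVP in the gas phase that comes to -18.5 kcal/mol.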